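On seeing the two structures, the forecaster thought that a carbon-nitrogen double bond with alkyl groups at both ends would make a poor reaction partner with no acid present to pull electron density from the nitrogen. Before weighing that thought, one has to know exactly what is drawn. The step is `C[C:2](=[CH2:3])[C:4](F)=[CH2:9].CCC/[CH:1]=[N:8]/C>>CCC[C@@H:1]1[CH2:3][C:2](C)=[C:4](F)[CH2:9][N:8]1C`. The step drawn here, read from left to right, is a hetero-Diels-Alder reaction of a diene with a heterodienophile. Partner A is `[CH2:3]=[C:2](C)[C:4](=[CH2:9])F`, which bears C2, C3, C4 and C9, and partner B is `CCC/[CH:1]=[N:8]/C`, which bears C1 and N8.

What can be read from the drawing alone? Partner A carries a methyl group on C2 and a fluorine on C4, while partner B carries a propyl group on C1 and a methyl group on N8. Two bonds form, C3-C1 and C9-N8, and these close a six-membered ring. C2-C4 rises to a double bond, whereas C3-C2 and C4-C9 each drop to a single bond, and C1-N8 drops to a single bond as well.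

How high a barrier should such a pair face? The forecaster reasoned that the methyl group and the fluorine would leave partner A neither strongly activated nor strongly deactivated. It concluded that the orbital gap between the partners would be large with no catalyst present. The barrier should then stand above that of an ordinary carbon diene with an activated alkene.

What should the two new bonds look like at the top of the path? The forecaster expected them to be quite unequal in length, with C3-C1 well advanced as the better-matched pair. It argued that C9-N8 should trail because the nitrogen lone pair and its methyl group would make that end less willing to accept a bond, and because the fluorine on C4 would make C9 the less nucleophilic end. The forecaster judged that the transition state as a whole should sit roughly midway along the path, and that it should count as central.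

Each of those claims needs its own number, and the height of the climb comes first. What follows is electronic energy at ωB97M-V/def2-TZVP on geometries from B3LYP-D3(BJ)/def2-SVP in the gas phase, with each barrier counted from the separated molecules, wherever nothing else is named. Does that height depend on the method chosen? Across the levels tried, the barrier in electronic energy above the separated molecules in the gas phase, always with the saddle point and the minima on both sides as optimised at B3LYP-D3(BJ)/def2-SVP, comes to 22.7 kcal/mol at B3LYP-D3(BJ)/def2-SVP, 26.7 kcal/mol at M06-2X/6-311+G(d,p), 27.9 kcal/mol at ωB97X-D/6-311+G(d,p), 26.3 kcal/mol at ωB97X-D/def2-SVP and 29.1 kcal/mol at ωB97M-V/def2-TZVP. The blind forecast of 28.0 kcal/mol for the barrier in electronic energy above the separated molecules at ωB97M-V/def2-TZVP//B3LYP-D3(BJ)/def2-SVP in the gas phase turned out 1.1 kcal/mol too low, which counts as a hit.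

Where does the path end? For the whole step the calculation gives a reaction energy that comes to -32.7 kcal/mol in electronic energy between the separate, relaxed molecules of the two sides at ωB97M-V/def2-TZVP//B3LYP-D3(BJ)/def2-SVP in the gas phase. And what has to be paid to bring the partners into shape? The electronic distortion energy of partner A at B3LYP-D3(BJ)/def2-SVP in the gas phase, 26.1 kcal/mol, is larger than that of partner B, 12.4 kcal/mol. Against that bill stands an electronic interaction energy of -15.7 kcal/mol between the two distorted partners at the transition state at B3LYP-D3(BJ)/def2-SVP in the gas phase.

Next comes the geometry, starting with the carbon-carbon contact. The optimised structure has C3-C1 measuring 2.16 Å at the transition state. The forecast of 2.15 Å for C3-C1 turned out 0.01 Å too short, which counts as a hit. For scale, the path closes with C3-C1 measuring 1.54 Å at the product end of the path.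

What of the carbon-nitrogen contact? The same structure has C9-N8 measuring 2.08 Å at the transition state. The forecast of 2.40 Å for C9-N8 turned out 0.32 Å too long. The ring then holds C9-N8 measuring 1.45 Å at the product end of the path.

Lengths alone leave open how much bonding has actually developed, so the electrons have to be asked. Charges are IAO charges and bond orders are Wiberg bond orders in the IAO basis, at B3LYP-D3(BJ)/def2-SVP. The bond order of C3-C1 at the transition state, 0.41, and that of C9-N8, 0.42, are about the same. Inside the four-carbon chain of partner A, the transition state has a bond order of 1.34 for C2-C4 at the transition state and a bond order of 1.42 for C3-C2. Then come a bond order of 1.43 for C4-C9 and a bond order of 1.48 for C1-N8.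

How much charge has crossed between the partners? The calculation places a net charge of 0.02 e on partner A at the transition state and a net charge of -0.02 e on partner B at the transition state. How many events does the path hold? The path has a single stage, and along the path C3-C1 and C9-N8 change together. How does the timing of the new bonds compare? C9-N8 and C3-C1 are about equally far along at the transition state, with a synchronicity of 1.00 at the transition state. Counted as progress, on average the two forming bonds stand at 42% of their change in bond order at the transition state. The blind forecast that the transition state would be central holds: this is a central transition state. The transition state computed for this step is the endo one.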